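In the alkene `COC[C:4](C)=[CH2:6]`, C4 carries a methyl group and a methoxymethyl group, while C6 is a methylene end with two hydrogens. Nitrous oxide, `[N-:1]=[N+:8]=[O:2]`, has the terminal nitrogen N1 at one end, the terminal oxygen O2 at the other and N8 between them. Drawn in full, the step is `[N-:1]=[N+:8]=[O:2].COC[C:4](C)=[CH2:6]>>COC[C@@:4]1(C)[O:2][N:8]=[N:1][CH2:6]1`.

As drawn, from left to right, this step is a 1,3-dipolar cycloaddition of nitrous oxide to an alkene.

Two bonds form, O2-C4 and N1-C6. The ring of the product holds five atoms.

How hard should the climb be? The forecaster reasoned that nitrous oxide would be a reluctant partner, since its frontier orbitals would sit low. It also reasoned that both ends of the molecule would have to bend out of linearity to reach the alkene. The methoxymethyl group was expected to nudge the barrier up slightly.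

What should the step release? The forecaster expected clear exothermicity, since two pi bonds would be traded for two sigma bonds. It reasoned that the strong new carbon-oxygen and carbon-nitrogen bonds would balance the weak nitrogen-oxygen single bond of the ring.

Now the height of the climb. Unless something else is named, an energy here is an electronic energy at ωB97M-V/def2-TZVP on geometries from B3LYP-D3(BJ)/def2-SVP in the gas phase and a barrier is counted from the separated molecules. The calculation gives a barrier of 28.2 kcal/mol in electronic energy above the separated molecules at ωB97M-V/def2-TZVP//B3LYP-D3(BJ)/def2-SVP in the gas phase. On the height of this saddle point, the blind forecast of 33.0 kcal/mol for the barrier in electronic energy above the separated molecules at ωB97M-V/def2-TZVP//B3LYP-D3(BJ)/def2-SVP in the gas phase proved 4.8 kcal/mol too high.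

Where does the count begin? The separated molecules are one start, and the complex of the two partners is another. The climb from there is a barrier of 30.8 kcal/mol in electronic energy above the complex of the two partners at ωB97M-V/def2-TZVP//B3LYP-D3(BJ)/def2-SVP in the gas phase. Counted from the complex of the two partners the barrier in electronic energy at B3LYP-D3(BJ)/def2-SVP in the gas phase is 3.9 kcal/mol higher than counted from the separated molecules. Keep basis-set superposition in mind: with a double-zeta basis, partners that sit close use each other's basis functions, so the complex and the saddle point both come out a few kcal/mol too low relative to the separated molecules.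

What does the method do to the number? Level after level on the same structures (the saddle point and the minima on both sides, from B3LYP-D3(BJ)/def2-SVP), the barrier in electronic energy above the separated molecules in the gas phase reads 22.6 kcal/mol at B3LYP-D3(BJ)/def2-SVP, 25.4 kcal/mol at B3LYP/6-31G(d), 25.7 kcal/mol at PBE0-D3(BJ)/def2-TZVP and 28.2 kcal/mol at ωB97M-V/def2-TZVP. Two of these steps can also be stated as shifts. Set against B3LYP-D3(BJ)/def2-SVP, B3LYP/6-31G(d)//B3LYP-D3(BJ)/def2-SVP raises the barrier, counted from the separated molecules, by 2.8 kcal/mol; both barriers are in electronic energy in the gas phase. Set against B3LYP-D3(BJ)/def2-SVP, PBE0-D3(BJ)/def2-TZVP//B3LYP-D3(BJ)/def2-SVP raises the barrier, counted from the separated molecules, by 3.1 kcal/mol; both barriers are in electronic energy in the gas phase.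

What does a surrounding medium do? Acetonitrile comes in two continuum treatments. Going from the gas phase to a conductor-like polarizable continuum model of acetonitrile at B3LYP-D3(BJ)/def2-SVP, in electronic energy, moves the barrier, counted from the separated molecules, by 0.0 kcal/mol: the two values count as about the same. Going from the gas phase to the SMD (solvation model based on density) continuum model of acetonitrile at B3LYP-D3(BJ)/def2-SVP, in electronic energy, lowers the barrier, counted from the separated molecules, by 1.7 kcal/mol. Toluene comes in the same two. Going from the gas phase to a conductor-like polarizable continuum model of toluene at B3LYP-D3(BJ)/def2-SVP, in electronic energy, moves the barrier, counted from the separated molecules, by 0.0 kcal/mol: the two values count as about the same. Going from the gas phase to the SMD (solvation model based on density) continuum model of toluene at B3LYP-D3(BJ)/def2-SVP, in electronic energy, moves the barrier, counted from the separated molecules, by 1.0 kcal/mol: the two values count as about the same.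

Where does the step lead? The blind forecast of -25.0 kcal/mol for the reaction energy in electronic energy between the separate, relaxed molecules of the two sides at ωB97M-V/def2-TZVP//B3LYP-D3(BJ)/def2-SVP in the gas phase proved 10.2 kcal/mol too low. The calculation finds a reaction energy of -14.8 kcal/mol in electronic energy between the separate, relaxed molecules of the two sides at ωB97M-V/def2-TZVP//B3LYP-D3(BJ)/def2-SVP in the gas phase. The path has a reaction energy of -9.6 kcal/mol in electronic energy between the minima at the two ends of the path at ωB97M-V/def2-TZVP//B3LYP-D3(BJ)/def2-SVP in the gas phase. The path also has a reaction energy of -4.0 kcal/mol in electronic energy between the minima at the two ends of the path at B3LYP-D3(BJ)/def2-SVP in the gas phase.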